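Which bonds have to be made and broken, atom label by atom label, in `CC(C)[C@@H:3](C)[CH2:5][O:6][CH:1]=[O:9]>>CC(C)[C:3](C)=[CH2:5].[O:6]=[CH:1][OH:9]`? As drawn, from left to right, this step is an ester pyrolysis (syn elimination of an acid from a carboxylic or carbonic ester). One bond has to be made, H3-O9, and two have to be broken, H3-C3 and C5-O6.

What are the molecules? On the left stands one molecule, the formate ester `CC(C)[C@@H](C)COC=O`. On the right stand two, the alkene `C=C(C)C(C)C` and formic acid `O=CO`.

Now walk through the reactant from the ester end. C1 is the formyl carbon: it bears one hydrogen of its own, a double bond to O9 and a single bond to O6. O6 links C1 to the methylene carbon C5. C5 bears two hydrogens and is joined to C3. And C3? It is the stereocentre of the reactant, drawn with a defined configuration, and it bears H3, C5, a methyl group and an isopropyl group. Those two groups are the only carbon substituents on the reacting atoms beyond the chain itself.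

Where does H3 go? It starts on C3 and ends on O9. Follow the drawn bonds from H3: C3, C5, O6, C1, O9. The new H3-O9 bond links the two ends of that chain, and at the saddle point these reacting atoms form a ring of six atoms.

What is new on the right? C3-C5 rises to a double bond: C3 keeps its methyl and isopropyl groups and is a stereocentre no longer, and C5 is a terminal methylene. In the acid, O6-C1 rises to a double bond and C1-O9 drops to a single bond: O6 is now the carbonyl oxygen, and O9 bears the former H3 as the hydroxyl oxygen.

Both barriers are electronic energies in the gas phase, counted from the reactant at its lowest located minimum, on geometries from B3LYP-D3(BJ)/def2-SVP. 49.5 kcal/mol at B3LYP/def2-SVP, 49.1 kcal/mol at B3LYP-D3(BJ)/def2-SVP: this step's barrier moves by -0.4 kcal/mol between the two. The 202 steps of its class computed alike show -0.2 kcal/mol in the median for that change, eight of ten between -1.0 kcal/mol and +0.7 kcal/mol: this step lies inside that span. The class's median move, -0.2 kcal/mol, is small: what counts on a next step of this class computed alike is the allowance: the barrier at B3LYP/def2-SVP with the median added came within 0.9 kcal/mol of the barrier at B3LYP-D3(BJ)/def2-SVP in eight of ten or more of these steps. This step's own sum, 49.3 kcal/mol, misses its barrier at B3LYP-D3(BJ)/def2-SVP by 0.2 kcal/mol: within the allowance; without the median added the miss is 0.4 kcal/mol; this step is one of the 202 steps counted.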